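Notes to self on what "the barrier" means for this hydrogen shift. Start from the drawing of the reactant `C[C@@H:3](C(F)(F)F)/[CH:5]=[CH:8]\[CH:4]=[CH2:1]`. C3 is a saturated carbon that carries H3, a methyl group and a trifluoromethyl group, and it is bonded to C5. From C5 the chain runs over C8 and C4 to the terminal methylene carbon C1. In the product `C/[C:3](C(F)(F)F)=[CH:5]/[CH:8]=[CH:4]\[CH3:1]` the former H3 sits on C1, which has become a methyl carbon. The H3-C3 bond breaks and the H3-C1 bond forms. C3-C5 rises to a double bond and C5-C8 drops to a single bond. C8-C4 rises to a double bond and C4-C1 drops to a single bond.

The forecaster reasoned that the unsubstituted parent shift is already demanding. It reasoned that a tertiary carbon-hydrogen bond is weaker than a primary one and that the methyl group should help the transition state. The trifluoromethyl group was expected to give no such help. The barrier should therefore come out somewhat below that of the parent. For the reaction energy the forecaster argued that the product diene is the more substituted one and should gain from that. It thought that a trifluoromethyl group on a trigonal carbon and the retained cis arrangement would take some of this back. The forecaster concluded that the product side would lie below the reactant side.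

Convention for everything that comes now: the level is ωB97M-V/def2-TZVP//B3LYP-D3(BJ)/def2-SVP in the gas phase and the energies are given in electronic energy, unless something else is named; a barrier is counted from the reactant at its lowest located minimum. For the saddle point the calculation gives a 41.7 kcal/mol barrier in electronic energy above the reactant at its lowest located minimum at ωB97M-V/def2-TZVP//B3LYP-D3(BJ)/def2-SVP in the gas phase. On the height of this climb, the blind forecast of 33.0 kcal/mol for the barrier in electronic energy above the reactant at its lowest located minimum at ωB97M-V/def2-TZVP//B3LYP-D3(BJ)/def2-SVP in the gas phase lies 8.7 kcal/mol under the calculated value. The blind forecast of -4.0 kcal/mol for the reaction energy in electronic energy between the separate, relaxed molecules of the two sides at ωB97M-V/def2-TZVP//B3LYP-D3(BJ)/def2-SVP in the gas phase lies 5.3 kcal/mol under the calculated value.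

Now the same saddle point in the other kinds of energy. With the vibrational ground level included it is a 38.4 kcal/mol barrier in electronic energy with zero-point energy above the reactant at its lowest located minimum at ωB97M-V/def2-TZVP//B3LYP-D3(BJ)/def2-SVP in the gas phase. As for the thermal step, going from electronic energy to enthalpy at B3LYP-D3(BJ)/def2-SVP in the gas phase lowers the barrier, counted from the reactant at its lowest located minimum, by 3.9 kcal/mol. The free energy of activation is the free energy of the transition state minus that of the reactant, that is, the enthalpy difference with the entropy term at the given temperature and standard state taken off. In the plain harmonic treatment the step has a 40.3 kcal/mol barrier in free energy (harmonic, 1 atm) above the reactant at its lowest located minimum at ωB97M-V/def2-TZVP//B3LYP-D3(BJ)/def2-SVP in the gas phase. With the low modes treated separately it reads as a 39.5 kcal/mol barrier in free energy (low modes after Grimme, 1 atm) above the reactant at its lowest located minimum at ωB97M-V/def2-TZVP//B3LYP-D3(BJ)/def2-SVP in the gas phase. Changing the standard state leaves a 39.5 kcal/mol barrier in free energy (low modes after Grimme, 1 M) above the reactant at its lowest located minimum at ωB97M-V/def2-TZVP//B3LYP-D3(BJ)/def2-SVP in the gas phase.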